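`Cl[C:3]#[N+:7][N-:2]c1ccccc1.c1csc([CH:8]=[O:5])c1`

The ring in which the bonds change holds five atoms, C3, N7 and N2 from one partner and C8 and O5 from the other, in the reaction `Cl[C:3]#[N+:7][N-:2]c1ccccc1.c1csc([CH:8]=[O:5])c1>>Cl[C:3]1=[N:7][N:2](c2ccccc2)[C@@H:8](c2cccs2)[O:5]1`. The step drawn here, read from left to right, is a 1,3-dipolar cycloaddition of a nitrile imine to a carbonyl group. C3 carries the chlorine, N2 carries the phenyl group, and C8 is the aldehyde carbon, bearing its hydrogen and the thiophene ring. Two bonds form, C3-O5 and N2-C8. O5-C8 drops to a single bond, and C3-N7 drops from a triple to a double bond.

As a synthetic chemist I want one figure for the climb to the saddle point, and this saddle point has several. How high is it in bare electronic energy? What happens to that figure as each further kind of energy comes in? And from which starting point does the count begin?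

Start with the plain convention: unless something else is named, an energy here is an electronic energy at ωB97M-V/def2-TZVP on geometries from B3LYP-D3(BJ)/def2-SVP in the gas phase, and a barrier is counted from the separated molecules. The calculation arrives at a barrier in electronic energy above the separated molecules at ωB97M-V/def2-TZVP//B3LYP-D3(BJ)/def2-SVP in the gas phase that comes to 3.9 kcal/mol. Next comes a barrier in electronic energy with zero-point energy above the separated molecules at ωB97M-V/def2-TZVP//B3LYP-D3(BJ)/def2-SVP in the gas phase that comes to 4.6 kcal/mol. After that stands a barrier in enthalpy above the separated molecules at ωB97M-V/def2-TZVP//B3LYP-D3(BJ)/def2-SVP in the gas phase that comes to 4.3 kcal/mol.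

The activation quantity that goes into a rate comes next: the gap between the starting molecules and the saddle point with thermal motion counted in. The harmonic treatment gives a barrier in free energy (harmonic, 1 atm) above the separated molecules at ωB97M-V/def2-TZVP//B3LYP-D3(BJ)/def2-SVP in the gas phase that comes to 18.1 kcal/mol. With the low modes handled after Grimme, the figure is a barrier in free energy (low modes after Grimme, 1 atm) above the separated molecules at ωB97M-V/def2-TZVP//B3LYP-D3(BJ)/def2-SVP in the gas phase that comes to 19.1 kcal/mol. The standard state comes next, and the harmonic route stands at a barrier in free energy (harmonic, 1 M) above the separated molecules at ωB97M-V/def2-TZVP//B3LYP-D3(BJ)/def2-SVP in the gas phase that comes to 16.2 kcal/mol. The route after Grimme stands at a barrier in free energy (low modes after Grimme, 1 M) above the separated molecules at ωB97M-V/def2-TZVP//B3LYP-D3(BJ)/def2-SVP in the gas phase that comes to 17.2 kcal/mol.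

Up to here every count began at the separated molecules. The two partners also form a complex, and that minimum is the reactant end of the path. From there the step shows a barrier in electronic energy above the complex of the two partners at ωB97M-V/def2-TZVP//B3LYP-D3(BJ)/def2-SVP in the gas phase that comes to 9.6 kcal/mol. The same start has a barrier in free energy (harmonic, 1 atm) above the complex of the two partners at ωB97M-V/def2-TZVP//B3LYP-D3(BJ)/def2-SVP in the gas phase that comes to 12.0 kcal/mol. Handling the low modes after Grimme leaves a barrier in free energy (low modes after Grimme, 1 atm) above the complex of the two partners at ωB97M-V/def2-TZVP//B3LYP-D3(BJ)/def2-SVP in the gas phase that comes to 11.1 kcal/mol.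

How far apart do the two zeros lie? Counted from the complex of the two partners the barrier in electronic energy at B3LYP-D3(BJ)/def2-SVP in the gas phase is 8.2 kcal/mol higher than counted from the separated molecules. Keep basis-set superposition in mind: with a double-zeta basis, partners that sit close use each other's basis functions, so the complex and the saddle point both come out a few kcal/mol too low relative to the separated molecules.

The step ends at the five-membered ring of `Cl[C:3]1=[N:7][N:2](c2ccccc2)[C@@H:8](c2cccs2)[O:5]1`, with the chlorine still on C3. The path shows a reaction energy of -38.9 kcal/mol in electronic energy between the minima at the two ends of the path at B3LYP-D3(BJ)/def2-SVP in the gas phase. The calculation finds a reaction energy of -48.8 kcal/mol in electronic energy between the minima at the two ends of the path at ωB97M-V/def2-TZVP//B3LYP-D3(BJ)/def2-SVP in the gas phase.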